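`CC[C:7]#[N+:5][O-:2].C[C:6]#[C:8]Br`

The bonds to be made are C7-C6 and O2-C8, in the reaction as drawn: `CC[C:7]#[N+:5][O-:2].C[C:6]#[C:8]Br>>CC[c:7]1[n:5][o:2][c:8](Br)[c:6]1C`. Nothing in the drawing has to break outright. The two triple bonds, C6-C8 in `CC#CBr` and C7-N5 in `CCC#[N+][O-]`, both end up as members of the new ring. As drawn, from left to right, this step is a 1,3-dipolar cycloaddition of a nitrile oxide to an alkyne.

Reading the product as a bench chemist does, O2 has gone onto C8, the carbon that carries the bromine. C7 keeps its ethyl group and is joined to C6, the carbon that carries the methyl group. The product `CC[c:7]1[n:5][o:2][c:8](Br)[c:6]1C` therefore has a five-membered ring as drawn, with C6 and C8 as its two carbons from the bromoalkyne.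

The calculation located the saddle point and the minima on both sides at B3LYP-D3(BJ)/def2-SVP, in gas phase. At the saddle point the reacting atoms form a ring of five atoms. Every other level here is a single point on those geometries. How high is the barrier to this ring closure? And how far does that figure differ from one level to another? Unless something else is named, barriers are counted from the separated molecules and given in electronic energy, in the gas phase, at B3LYP-D3(BJ)/def2-SVP.

The shifts come ahead of the barriers themselves. The opening comparison changes the basis set alone. Here, set against B3LYP-D3(BJ)/def2-SVP, B3LYP-D3(BJ)/6-31G(d)//B3LYP-D3(BJ)/def2-SVP lowers the barrier, counted from the separated molecules, by 1.7 kcal/mol; both barriers are in electronic energy in the gas phase.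

A second functional enters next. For this one, set against B3LYP-D3(BJ)/def2-SVP, M06-2X/6-31G(d)//B3LYP-D3(BJ)/def2-SVP raises the barrier, counted from the separated molecules, by 3.5 kcal/mol; both barriers are in electronic energy in the gas phase. That functional then appears with another basis set. The comparison now runs: set against B3LYP-D3(BJ)/def2-SVP, M06-2X/def2-TZVP//B3LYP-D3(BJ)/def2-SVP raises the barrier, counted from the separated molecules, by 7.1 kcal/mol; both barriers are in electronic energy in the gas phase. A third functional comes in on that same basis set. The last of the shifts is this: set against B3LYP-D3(BJ)/def2-SVP, ωB97M-V/def2-TZVP//B3LYP-D3(BJ)/def2-SVP raises the barrier, counted from the separated molecules, by 4.0 kcal/mol; both barriers are in electronic energy in the gas phase.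

What, then, are the barriers themselves, taken in the same order? Level after level on the same structures (the saddle point and the minima on both sides, from B3LYP-D3(BJ)/def2-SVP), the barrier in electronic energy above the separated molecules in the gas phase reads 14.3 kcal/mol at B3LYP-D3(BJ)/def2-SVP, 12.6 kcal/mol at B3LYP-D3(BJ)/6-31G(d), 17.8 kcal/mol at M06-2X/6-31G(d), 21.4 kcal/mol at M06-2X/def2-TZVP and 18.3 kcal/mol at ωB97M-V/def2-TZVP.

The other end of the step remains: the drawn product against the two starting molecules. How much energy separates them at each of these levels? For the geometry's own level, the calculation has a reaction energy that comes to -81.5 kcal/mol in electronic energy between the separate, relaxed molecules of the two sides at B3LYP-D3(BJ)/def2-SVP in the gas phase. The next single point gives a reaction energy that comes to -85.8 kcal/mol in electronic energy between the separate, relaxed molecules of the two sides at B3LYP-D3(BJ)/6-31G(d)//B3LYP-D3(BJ)/def2-SVP in the gas phase. The second functional shows a reaction energy that comes to -88.3 kcal/mol in electronic energy between the separate, relaxed molecules of the two sides at M06-2X/6-31G(d)//B3LYP-D3(BJ)/def2-SVP in the gas phase. With its other basis set, that functional shows a reaction energy that comes to -79.5 kcal/mol in electronic energy between the separate, relaxed molecules of the two sides at M06-2X/def2-TZVP//B3LYP-D3(BJ)/def2-SVP in the gas phase. The third functional closes the series with a reaction energy that comes to -85.2 kcal/mol in electronic energy between the separate, relaxed molecules of the two sides at ωB97M-V/def2-TZVP//B3LYP-D3(BJ)/def2-SVP in the gas phase.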